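`N#CC[C:6]1=[CH:1][C@H:8]([SiH3:5])[CH:3]=[CH:9]1`

Si5-C3 has to form and Si5-C8 has to break, in this reaction as drawn: `N#CC[C:6]1=[CH:1][C@H:8]([SiH3:5])[CH:3]=[CH:9]1>>N#CC[C:6]1=[CH:9][C@@H:3]([SiH3:5])[CH:8]=[CH:1]1`. As drawn, from left to right, this step is a [1,5]-sigmatropic shift of a silyl group around a cyclopentadiene ring.

Reactant, `N#CC[C:6]1=[CH:1][C@H:8]([SiH3:5])[CH:3]=[CH:9]1`: a five-membered carbon ring. Going round it: C6, C1, C8, C3, C9, and back to C6. C6 carries the side chain, a methylene with a cyano group on it, and has no hydrogen of its own. None of the side-chain bonds appear among the changes, so it is a bystander in the bond count. C6 is double-bonded to C1, and C3 is double-bonded to C9. C8 is the one saturated ring carbon. It holds the silyl group through Si5, plus one hydrogen, and it is the stereocentre as drawn. C1, C3 and C9 each bear one hydrogen.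

C8 and C3 are ring neighbours, so the silicon ends up on the carbon next door to its old one. Si5-C8 breaks and Si5-C3 forms. The ring bonds have to reorganise as well. C8-C1 rises to a double bond, and C9-C6 rises to a double bond. C3-C9 drops to a single bond, and C6-C1 drops to a single bond.

Product, `N#CC[C:6]1=[CH:9][C@@H:3]([SiH3:5])[CH:8]=[CH:1]1`: C3 is now the saturated ring carbon and the stereocentre, with the silyl group and a hydrogen on it. C8 now bears hydrogen alone. Strip the labels and the two sides have one constitution with opposite stereo marks at the silicon-bearing carbon: they are mirror images.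

Both barriers are electronic energies in the gas phase, counted from the reactant at its lowest located minimum, on geometries from B3LYP-D3(BJ)/def2-SVP. The barrier of this step: 15.3 kcal/mol at B3LYP/def2-SVP; 14.7 kcal/mol at B3LYP-D3(BJ)/def2-SVP; the move, -0.6 kcal/mol. That move has a median of -0.4 kcal/mol in its class (212 steps computed alike) and runs from -1.1 kcal/mol to +0.4 kcal/mol in eight of ten: this step lies inside that span. A small median move, -0.4 kcal/mol: on a next step of this class computed alike allow for 0.8 kcal/mol around the barrier at B3LYP/def2-SVP with the median added: so near the sum came to the barrier at B3LYP-D3(BJ)/def2-SVP in eight of ten or more of these steps. For this step the sum is 14.9 kcal/mol and the barrier at B3LYP-D3(BJ)/def2-SVP 14.7 kcal/mol: 0.2 kcal/mol apart, within the allowance.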